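`C=CC[N+:4](=[CH2:8])[O-:7].COC[C:1]#[CH:5]>>C=CC[N:4]1[CH2:8][CH:5]=[C:1](COC)[O:7]1`

`C=CC[N+:4](=[CH2:8])[O-:7].C[C:1]#[CH:5]>>C=CC[N:4]1[CH2:8][CH:5]=[C:1](C)[O:7]1`

Each of the two reactions drawn here, read from left to right, is a 1,3-dipolar cycloaddition of a nitrone to an alkyne.

The single change between the two reactions is the group on C1 of the alkyne: the methoxymethyl member carries a methoxymethyl group there, a methylene carbon linked through an ether oxygen to a methyl, and the methyl member carries a methyl group. The other partner is the same molecule in both, a nitrone with a formal positive charge on N4 and a formal negative charge on O7. N4 is double-bonded to the methylene carbon C8 and also bears an allyl group, whose carbon-carbon double bond stands outside the reacting atoms. Each alkyne is terminal: C5 bears a hydrogen, C1 bears the varied group, and a triple bond joins them. In both members two bonds form, C8-C5 and O7-C1, and no bond breaks as drawn. The C8-N4 bond drops to a single bond, and C5-C1 is drawn as a double bond in the product. The varied group sits directly on C1, an atom that gains a bond to O7. Each product is a neutral ring of five atoms, running N4, C8, C5, C1, O7 and back to N4, with the allyl group still on N4.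

Each structure is optimised at B3LYP-D3(BJ)/def2-SVP, and the harmonic frequencies are computed on it at the same level; both members' barriers are counted from the separated molecules; the level B3LYP-D3(BJ)/def2-SVP and the gas phase hold for every barrier here; two barriers that lie 1.0 kcal/mol or less apart count as too close to call; the free energies are for 298.15 K, each molecule taken as an ideal gas at 1 atm; the free energy, unlike the electronic energy, counts that two separate molecules give up free motion to reach one saddle point. In electronic energy the barrier is 5.7 kcal/mol for the methoxymethyl member and 7.7 kcal/mol for the methyl member, a gap of 2.0 kcal/mol with the methoxymethyl member as the lower. The methoxymethyl member's barrier stands at 19.0 kcal/mol and the methyl member's at 20.2 kcal/mol in free energy; between the two lies a gap of 1.2 kcal/mol, the methoxymethyl member being the lower. Going from electronic energy to free energy, the barrier of the methoxymethyl member moves by +13.3 kcal/mol, that of the methyl member by +12.5 kcal/mol; the gap between the two, counted as the methyl member's barrier less the methoxymethyl member's, changes from +2.0 kcal/mol to +1.2 kcal/mol, by 0.8 kcal/mol. For the 264 pairs counted in this class, which 272 reactions make up, the median size of a barrier's move is 13.4 kcal/mol, that of a gap's move 0.5 kcal/mol; 0.9 kcal/mol or less holds for eight of ten gaps; of the 181 pairs whose gap is called in electronic energy, the order is kept in free energy by 162, turned round by none and too close to call for 19; this pair is one of those counted. As for a further pair of this class, the gap in electronic energy stands for the gap in free energy, give or take 0.9 kcal/mol in eight cases of ten; the barriers themselves move at least twice as far: 13.4 kcal/mol in the median against 0.5 kcal/mol; none of these numbers says how accurate the harmonic treatment is. For this pair the gap's move is 0.8 kcal/mol: within the 0.9 kcal/mol of eight in ten; and the order stands: the lower barrier is the methoxymethyl member's in electronic energy and in free energy.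

How often such an estimate holds was counted on some computed cases of the class; for further cases it may hold less often.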